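Start with the groups around the reacting atoms in `COC(=O)C[N+:4](=[CH2:8])[O-:1].Fc1c(F)c(F)c([C:7]#[CH:2])c(F)c1F>>COC(=O)C[N:4]1[CH2:8][C:7](c2c(F)c(F)c(F)c(F)c2F)=[CH:2][O:1]1`. Partner A is `[CH2:8]=[N+:4]([O-:1])CC(=O)OC`, which bears O1, N4 and C8, and partner B is `[CH:2]#[C:7]c1c(F)c(F)c(F)c(F)c1F`, which bears C2 and C7. N4 bears a positive formal charge and the methylene group that leads to the methyl ester, while O1 bears a negative formal charge. C8 is a plain methylene end, joined to N4 by a double bond. C7 bears the ring with five fluorine atoms, and C2 carries one hydrogen.

The step drawn here, read from left to right, is a 1,3-dipolar cycloaddition of a nitrone to an alkyne.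

Which bonds change? Two bonds form, C8-C7 and O1-C2, and they close a ring of five atoms: O1, N4, C8, C7 and C2. C8-N4 drops to a single bond. C7-C2, drawn as a triple bond, stands as a double bond in the product.

What would one expect from these structures? The forecaster reasoned that oxygen was the readier end toward an alkyne made electron-poor by the fluorinated ring, and that C2 was open to approach. It expected C8 to be slowed in reaching C7 by contact with the ring's neighbouring fluorines. The forecaster concluded that O1-C2 would be the shorter and further developed of the two bonds at the saddle point. The forecaster judged that bending the alkyne would demand energy, and that the electron-poor ring would speed the step.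

How long are the forming bonds at the saddle point? The optimised structure has a single imaginary frequency of 383i cm-1 and lengths of 2.32 Å for C8-C7 and 2.03 Å for O1-C2 at the transition state. For the carbon-carbon contact, the forecast of 2.25 Å for C8-C7 proved 0.07 Å too short, which counts as a hit. The forecast of 2.05 Å for O1-C2 proved 0.02 Å too long, which counts as a hit.

How far has each bond come? Here the bond orders are of Wiberg's kind, in the IAO basis and the charges are IAO charges, at B3LYP-D3(BJ)/def2-SVP. The saddle point carries C8-C7 with a bond order of 0.28 at the transition state and O1-C2 with a bond order of 0.35. C8-C7 has covered 28% of the way to its product bond order, and O1-C2 has covered 31% of the way to its product bond order. Concerning the timing of the pair, the blind forecast that O1-C2 would be further along than C8-C7 at the transition state does not hold: at the transition state, O1-C2 and C8-C7 are about equally far along. Along the path O1-C2 and C8-C7 change together, and the path has a single stage. On average the two forming bonds stand at 29% of their change in bond order at the transition state, and the saddle point is early. Within the partners, the same structure has C8-N4 with a bond order of 1.44 at the transition state, C7-C2 with a bond order of 2.43 and N4-O1 with a bond order of 1.21.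

Which partner gives electrons? Partner A has given up 0.08 e of charge at the transition state, and partner B has taken up 0.08 e of charge at the transition state. The frontier orbitals point the same way: the gap from the HOMO of partner B to the LUMO of partner A at B3LYP-D3(BJ)/def2-SVP, 6.3 eV, is larger than the gap from the HOMO of partner A to the LUMO of partner B at B3LYP-D3(BJ)/def2-SVP, 4.5 eV.

Now for the energies. From here on, energies are given in enthalpy at ωB97M-V/def2-TZVP//B3LYP-D3(BJ)/def2-SVP in the gas phase and a barrier is counted from the complex of the two partners, unless something else is named.

What does it cost to bend each partner into shape? The electronic distortion energy of partner A at B3LYP-D3(BJ)/def2-SVP in the gas phase, 11.3 kcal/mol, and that of partner B, 11.6 kcal/mol, are about the same. Against that cost stands an electronic interaction energy of -21.1 kcal/mol between the two distorted partners at the transition state at B3LYP-D3(BJ)/def2-SVP in the gas phase.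

How high is the climb? The calculation arrives at a barrier that comes to 15.7 kcal/mol above the complex of the two partners, in enthalpy at ωB97M-V/def2-TZVP//B3LYP-D3(BJ)/def2-SVP in the gas phase. The blind forecast of 15.0 kcal/mol for the barrier in enthalpy above the complex of the two partners at ωB97M-V/def2-TZVP//B3LYP-D3(BJ)/def2-SVP in the gas phase proved 0.7 kcal/mol too low, which counts as a hit.

Where does the step end? The path closes with a -46.5 kcal/mol reaction energy between the minima at the two ends of the path, in enthalpy at ωB97M-V/def2-TZVP//B3LYP-D3(BJ)/def2-SVP in the gas phase.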